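The groups at the reacting atoms can be read off the step as drawn: `O=C[C:2]#[N+:9][S-:3].O=C(c1ccco1)[CH:6]=[CH2:5]>>O=C[C:2]1=[N:9][S:3][C@@H:6](C(=O)c2ccco2)[CH2:5]1`. The step drawn here, read from left to right, is a 1,3-dipolar cycloaddition of a nitrile sulfide to an alkene.

Two molecules stand on the left. The nitrile sulfide is a short open chain: a formyl group sits on C2, and the chain ends at S3, with a formal positive charge on N9 and a formal negative charge on S3. The alkene is a vinyl ketone. Its C5 end is an unsubstituted methylene, and C6, the other alkene carbon, bears one hydrogen and a carbonyl group that links it to a furan ring.

One molecule stands on the right, and it holds a new five-membered ring. Two bonds form: C2-C5 joins the formyl-bearing carbon to the methylene end, and S3-C6 joins the sulfur to the carbon that bears the furyl ketone group. No bond is gone altogether. C5-C6 drops to a single bond, and C2-N9, triple on the left, drops to a double bond. The formal charges on N9 and S3 are absent from the product. C6 is a stereocentre there, and the drawing gives it one definite configuration.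

In this class two molecules become one; a single level serves throughout, B3LYP-D3(BJ)/def2-SVP in the gas phase, for geometries and harmonic frequencies too; for both reaction energies the reactant side's energy is taken off the product side's: a difference between the separate, relaxed molecules of the two sides; free energies are for ideal gases at 298.15 K, each species at 1 atm. In electronic energy the reaction energy is -51.4 kcal/mol, in free energy -34.2 kcal/mol: this step's correction comes to +17.2 kcal/mol. By itself the entropy term is +14.8 kcal/mol: of two molecules' translation and rotation only one molecule's is left in the product; zero-point energy and thermal enthalpy make up the other +2.4 kcal/mol of the correction. Class aside, over 22,021 computed steps in which two molecules become one, none larger than 28 non-hydrogen atoms, the correction has a median of +18.1 kcal/mol, and four in five lie between +16.1 kcal/mol and +19.7 kcal/mol; without a class to go by, the estimate is the electronic reaction energy plus 18.1 kcal/mol, give or take 2.0 kcal/mol. The margin is too narrow for some kinds of joining, though, whose correction is only about 15 kcal/mol. The 792 steps counted for this class have their median correction at +17.5 kcal/mol, and four in five of the corrections lie between +16.2 kcal/mol and +18.8 kcal/mol; the step told here stands inside that range. For a further step of the class: add 17.5 kcal/mol to its electronic reaction energy to obtain the one in free energy; margin 1.3 kcal/mol, as far as that range reaches from the median; it is the correction's spread that the margin measures: how accurate the reaction energy is at this level is another matter. Here the rule by the count of molecules yields -33.3 kcal/mol and the calculation -34.2 kcal/mol: a gap of 0.9 kcal/mol, inside that rule's margin of 2.0 kcal/mol. With the class known, -51.4 kcal/mol plus 17.5 kcal/mol comes to -33.9 kcal/mol, which leaves 0.3 kcal/mol to the computed -34.2 kcal/mol, inside the class's margin of 1.3 kcal/mol; the nearer estimate is the class's. For steps of this kind the more reliable ωB97M-V/def2-TZVP puts the electronic reaction energy about 8 kcal/mol lower than B3LYP-D3(BJ)/def2-SVP does, which would make it about -59 kcal/mol for this step.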